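The question is how high the barrier of the step `COC(=O)[C:3]1=[C:2](c2ccc(C#N)cc2)[C@H:1]2O[C@@H:7]1[CH:5]=[CH:6]2>>COC(=O)[c:3]1[c:2](-c2ccc(C#N)cc2)[cH:1]o[cH:7]1.[CH:6]#[CH:5]` is, how long the two breaking bonds are at the transition state, and where on the path that transition state lies.

The forecaster could see the structures, the bonds that change, the level and the medium, and it could see no number of the calculation. In the drawing, C1 and C7 are the two bridgehead carbons, linked through the ring oxygen and through two carbon bridges. One bridge has the cyanophenyl group on C2 and the ester group on C3, while C5 and C6 form the unsubstituted bridge. C1-C6 and C7-C5 break, and C5 and C6 leave as the two-carbon product while the oxygen with C1, C2, C3 and C7 stays behind as a five-membered ring.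

As drawn, from left to right, this step is a retro-Diels-Alder loss of an alkyne from a 7-oxanorbornadiene to a furan.

The forecaster reasoned that the barrier would be that of a typical cycloreversion, lowered somewhat by the forming furan ring. It thought the ester and the cyanophenyl group would both support that ring by conjugation. Each breaking bond was expected to stretch well beyond its reactant value and still stop short of cleavage. The forecaster argued that the departing fragment was symmetric, so that any difference between the two bonds would have to come from the furan side. It reasoned, probably mistakenly, that the ester on C3 would stabilise negative character at the neighbouring C7 and that the aryl group on C2 would stabilise radical or cationic character at the neighbouring C1; in fact, each group could conjugate with such a charge or radical only at the far bridgehead, through the C2-C3 double bond. The forecaster expected C7-C5 on the ester side to be slightly shorter than C1-C6 on the aryl side. It concluded that both bonds would stand roughly midway between their bonded and separated lengths and that the transition state would sit in the middle of the path.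

As for the energies, the level is B3LYP-D3(BJ)/def2-SVP in the gas phase and the energies are given in electronic energy, unless something else is named; a barrier is counted from the reactant at its lowest located minimum. The calculation gives a barrier of 39.9 kcal/mol in electronic energy above the reactant at its lowest located minimum at B3LYP-D3(BJ)/def2-SVP in the gas phase. The blind forecast of 30.0 kcal/mol for the barrier in electronic energy above the reactant at its lowest located minimum at B3LYP-D3(BJ)/def2-SVP in the gas phase came out 9.9 kcal/mol too low. The step as a whole comes with an 18.7 kcal/mol reaction energy in electronic energy between the separate, relaxed molecules of the two sides at B3LYP-D3(BJ)/def2-SVP in the gas phase.

Turning to the geometry, the reactant starts with C1-C6 at 1.55 Å at the reactant end of the path and C7-C5 at 1.55 Å. On the aryl side the optimised structure has C1-C6 at 2.22 Å at the transition state. The forecast of 2.22 Å for C1-C6 came out exactly right, which counts as a hit. On the ester side stands C7-C5 at 2.09 Å. The forecast of 2.17 Å for C7-C5 came out 0.08 Å too long, which counts as a hit.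

The path has a single stage. For the electronic picture of that path, by bond order is meant the Wiberg bond order in the IAO basis, by charge the IAO charge. On the departing bridge the calculation has C5 with a charge of -0.15 e at the reactant end of the path and C5 with a charge of -0.21 e at the transition state. Its partner shows C6 with a charge of -0.16 e at the reactant end of the path and C6 with a charge of -0.21 e at the transition state. The two breaking bonds come to C1-C6 with a bond order of 0.36 and C7-C5 with a bond order of 0.42. The ring of the emerging furan shows C1-C2 with a bond order of 1.30, C3-C7 with a bond order of 1.25 and C2-C3 with a bond order of 1.42. The departing fragment has C5-C6 with a bond order of 2.49. Bond by bond, C1-C6 has made 63% of its change in bond order, and C7-C5 has made 57% of its change in bond order. Across the pair, the two breaking bonds have made 60% of their change in bond order on average. The calculation assigns the step a synchronicity of 0.95 at the transition state. The blind forecast that the transition state would be central holds: the transition state is central.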